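Here is the step: `C[C:6]#[N+:2][CH2-:5].COC[C:3]1=[CH:7]CCC1>>COC[C@:3]12CCC[C@H:7]1[C:6](C)=[N:2][CH2:5]2`. One partner is an alkene in a five-membered ring, with a methoxymethyl group on one alkene carbon. That carbon is C3. Its alkene neighbour C7 carries one hydrogen. On the other partner, C6 carries a methyl group, and N2 stands between C6 and the methylene end C5. Two bonds must form: C6-C7 and C5-C3. As drawn, from left to right, this step is a 1,3-dipolar cycloaddition of a nitrile ylide to an alkene.

Now the height of the barrier. The forecaster reasoned that the ylide would be very high in energy and quick to react. The forecaster argued that the unactivated alkene would offer no strong electronic pull. It reasoned that building a quaternary centre at C3 and bending the linear dipole should raise the barrier somewhat. The forecaster concluded that the reactivity of the ylide should still keep the barrier in check. For the energy of the whole step, the forecaster reasoned that two new carbon-carbon sigma bonds would form while one pi bond and the weak bonding of the ylide would be consumed. It expected the triple bond to relax to a comfortable imine. It expected the step to run downhill.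

I need numbers now. Here the level is ωB97M-V/def2-TZVP//B3LYP-D3(BJ)/def2-SVP in the gas phase, energies are told in electronic energy and a barrier is measured from the separated molecules, save where something else is named. I start from the bare electronic energy, and the calculation finds a barrier that comes to 7.1 kcal/mol above the separated molecules, in electronic energy at ωB97M-V/def2-TZVP//B3LYP-D3(BJ)/def2-SVP in the gas phase. The blind forecast of 14.0 kcal/mol for the barrier in electronic energy above the separated molecules at ωB97M-V/def2-TZVP//B3LYP-D3(BJ)/def2-SVP in the gas phase lies 6.9 kcal/mol over the calculated value.

I go through the kinds of energy one at a time. With zero-point energy I arrive at a barrier that comes to 8.1 kcal/mol above the separated molecules, in electronic energy with zero-point energy at ωB97M-V/def2-TZVP//B3LYP-D3(BJ)/def2-SVP in the gas phase. Enthalpy is next, and I write down a barrier that comes to 7.7 kcal/mol above the separated molecules, in enthalpy at ωB97M-V/def2-TZVP//B3LYP-D3(BJ)/def2-SVP in the gas phase. Then comes free energy, where the saddle point stands at a barrier that comes to 20.7 kcal/mol above the separated molecules, in free energy (harmonic, 1 atm) at ωB97M-V/def2-TZVP//B3LYP-D3(BJ)/def2-SVP in the gas phase.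

Grimme's treatment of low modes gives each vibration an entropy between that of a harmonic oscillator and that of a free rotor, closer to the rotor the softer the vibration, while zero-point energy and enthalpy stay harmonic. That treatment brings me to a barrier that comes to 21.2 kcal/mol above the separated molecules, in free energy (low modes after Grimme, 1 atm) at ωB97M-V/def2-TZVP//B3LYP-D3(BJ)/def2-SVP in the gas phase.

Now the standard state. The harmonic treatment gives a barrier that comes to 18.8 kcal/mol above the separated molecules, in free energy (harmonic, 1 M) at ωB97M-V/def2-TZVP//B3LYP-D3(BJ)/def2-SVP in the gas phase. The low-mode treatment gives a barrier that comes to 19.3 kcal/mol above the separated molecules, in free energy (low modes after Grimme, 1 M) at ωB97M-V/def2-TZVP//B3LYP-D3(BJ)/def2-SVP in the gas phase.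

Next I keep the geometries and change the method. One set of structures, the saddle point and the minima on both sides as optimised at B3LYP-D3(BJ)/def2-SVP, gives a barrier in electronic energy above the separated molecules in the gas phase of 3.7 kcal/mol at B3LYP-D3(BJ)/def2-SVP, 6.2 kcal/mol at B3LYP-D3(BJ)/def2-TZVP, 7.5 kcal/mol at M06-2X/def2-TZVP, 3.0 kcal/mol at PBE0-D3(BJ)/def2-SVP and 7.1 kcal/mol at ωB97M-V/def2-TZVP. I take the shifts one at a time. Set against B3LYP-D3(BJ)/def2-SVP, B3LYP-D3(BJ)/def2-TZVP//B3LYP-D3(BJ)/def2-SVP raises the barrier, counted from the separated molecules, by 2.5 kcal/mol; both barriers are in electronic energy in the gas phase. Next, set against B3LYP-D3(BJ)/def2-SVP, M06-2X/def2-TZVP//B3LYP-D3(BJ)/def2-SVP raises the barrier, counted from the separated molecules, by 3.8 kcal/mol; both barriers are in electronic energy in the gas phase. Then, set against B3LYP-D3(BJ)/def2-SVP, PBE0-D3(BJ)/def2-SVP//B3LYP-D3(BJ)/def2-SVP moves the barrier, counted from the separated molecules, by 0.7 kcal/mol: the two values count as about the same; both barriers are in electronic energy in the gas phase.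

Solvent comes last. Acetonitrile goes in here: at B3LYP-D3(BJ)/def2-SVP, in electronic energy, a conductor-like polarizable continuum model of acetonitrile in place of the gas phase raises the barrier, counted from the separated molecules, by 1.4 kcal/mol. With its second model, at B3LYP-D3(BJ)/def2-SVP, in electronic energy, the SMD (solvation model based on density) continuum model of acetonitrile in place of the gas phase raises the barrier, counted from the separated molecules, by 2.3 kcal/mol. Then toluene: at B3LYP-D3(BJ)/def2-SVP, in electronic energy, a conductor-like polarizable continuum model of toluene in place of the gas phase moves the barrier, counted from the separated molecules, by 0.8 kcal/mol: the two values count as about the same. With its second model, at B3LYP-D3(BJ)/def2-SVP, in electronic energy, the SMD (solvation model based on density) continuum model of toluene in place of the gas phase raises the barrier, counted from the separated molecules, by 2.0 kcal/mol.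

Now, where does the step lead? The step has a reaction energy that comes to -73.5 kcal/mol between the minima at the two ends of the path, in electronic energy at ωB97M-V/def2-TZVP//B3LYP-D3(BJ)/def2-SVP in the gas phase. I also note a reaction energy that comes to -65.9 kcal/mol between the minima at the two ends of the path, in electronic energy at B3LYP-D3(BJ)/def2-SVP in the gas phase. The calculation adds a reaction energy that comes to -80.0 kcal/mol between the separate, relaxed molecules of the two sides, in electronic energy at ωB97M-V/def2-TZVP//B3LYP-D3(BJ)/def2-SVP in the gas phase. The blind forecast of -55.0 kcal/mol for the reaction energy in electronic energy between the separate, relaxed molecules of the two sides at ωB97M-V/def2-TZVP//B3LYP-D3(BJ)/def2-SVP in the gas phase lies 25.0 kcal/mol over the calculated value.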